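Take the reaction `O=C1C[N:8]2[C@H]1[CH2:7]2>>O=C1C[NH+:8]2[C@H]1[CH-:7]2`, treated at B3LYP/def2-SVP on geometries from B3LYP-D3(BJ)/def2-SVP, gas phase. What is the barrier, as electronic energy counted from the minimum at the reactant end of the path? And what length does each forming or breaking bond have at the transition state?

What has to be known before any number? Reading the drawn structures, H7 sits on C7 in `O=C1C[N:8]2[C@H]1[CH2:7]2` and on N8 in `O=C1C[NH+:8]2[C@H]1[CH-:7]2`. C7-H7 breaks and N8-H7 forms. C7 and N8 are bonded to each other, so the reacting atoms make a ring of three. The product is drawn with a positive formal charge on N8 and a negative one on C7.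

Does the hydrogen move in a single event? At this level, the path runs in one stage. Where on the path does the saddle point lie? The calculation answers that this is a late transition state. How are the two bonds weighted there? By bond order, the Wiberg bond order (IAO basis) of N8-H7 at the transition state, 0.54, is larger than that of C7-H7, 0.35. What does the climb cost? This level of theory gives a barrier of 67.5 kcal/mol in electronic energy above the minimum at the reactant end of the path at B3LYP/def2-SVP//B3LYP-D3(BJ)/def2-SVP in the gas phase. And where does the path end? It gives a reaction energy of 48.4 kcal/mol in electronic energy between the minima at the two ends of the path at B3LYP/def2-SVP//B3LYP-D3(BJ)/def2-SVP in the gas phase.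

To sum up, the barrier is 67.5 kcal/mol in electronic energy, counted from the reactant, at B3LYP/def2-SVP in the gas phase. At the saddle point N8-H7 is 1.16 Å and C7-H7 is 1.41 Å.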